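Take nothing on trust, and begin with what the drawing itself can vouch for. `C[C-:5](C)[N+:9]#[CH:3].C[N:2]=[CH2:1]>>C[C:5]1(C)[N:9]=[CH:3][CH2:1][N:2]1C` On the left, C5 carries two methyl groups and the formal negative charge. Its neighbour N9 carries the formal positive charge, and N9 is triple-bonded to C3, which bears one hydrogen and no other group. In the second molecule, C1 is a methylene end, double-bonded to N2, and N2 bears a methyl group. So the chain of C5, N9 and C3 has two methyl groups on one end and none on the other, while the link between C1 and N2 has a methyl group on the nitrogen alone.

Now the right-hand side. Two bonds form: C3-C1 and C5-N2. C3 and C1 sit in separate molecules on the left, and so do C5 and N2. C1-N2 drops to a single bond. N9 stands double-bonded to C3 as drawn, and the formal charges on C5 and N9 are gone from the drawing. The product as drawn contains a five-membered ring. Its ring members are C5, N9, C3, C1 and N2, and the methyl groups stay where they were, two on C5 and one on N2.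

The step drawn here, read from left to right, is a 1,3-dipolar cycloaddition of a nitrile ylide to an imine. Along the path the bonds change in one stage.

The drawing vouches for connections alone. Distances and energies have to come from the calculation, and a sceptic asks on what terms. Unless something else is named, an energy here is an electronic energy at B3LYP-D3(BJ)/def2-SVP in the gas phase and a barrier is counted from the complex of the two partners. Bond orders are Wiberg bond orders in the IAO basis.

How long are C3-C1 and C5-N2 near the outset, and at what energy? 2% into the stretch of the path in which the bonds change, the electronic energy at B3LYP-D3(BJ)/def2-SVP in the gas phase stands at 3.2 kcal/mol above the complex of the two partners; C3-C1 is 2.67 Å long (bond order 0.10), C5-N2 is 2.72 Å long (0.05).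

Where, then, does the transition state lie? The transition state comes at 33% of the stretch of the path in which the bonds change.

And how high does it stand? The calculation gives a barrier of 6.8 kcal/mol above the complex of the two partners, in electronic energy at B3LYP-D3(BJ)/def2-SVP in the gas phase. Beside it stands a barrier of 8.2 kcal/mol above the complex of the two partners, in electronic energy at ωB97M-V/def2-TZVP//B3LYP-D3(BJ)/def2-SVP in the gas phase.

A place on the path is one measure; how far have the bond changes themselves come at that saddle point? Judged by how far the bond changes have come at the transition state, 25% on average (under 40% early, over 60% late), the transition state is early; the per cent of the stretch says where it lies on the way, which is another measure.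

Return to the same two pairs of atoms, C3 with C1 and C5 with N2. How long are these two bonds once the transition state lies behind them? 75% into the stretch of the path in which the bonds change, the electronic energy at B3LYP-D3(BJ)/def2-SVP in the gas phase stands at 22.5 kcal/mol below the complex of the two partners; C3-C1 is 1.65 Å long (bond order 0.91), C5-N2 is 2.04 Å long (0.67). At 75% of that stretch the path is not yet at its end: the energy there lies 33.7 kcal/mol above the minimum at the product end of the path. The step as a whole has a reaction energy that comes to -56.2 kcal/mol between the minima at the two ends of the path, in electronic energy at B3LYP-D3(BJ)/def2-SVP in the gas phase.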